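A forecaster working from this step alone could see the structures, the bonds that change, the level and the medium, and could see no number of the calculation. The reaction as drawn is `O=[CH:1][CH2:4]O.C/[CH:6]=[N:7]\O>>C[C@@H:6]([N:7](O)[CH:1]=O)[CH2:4]O`. In it, partner A is `O=[CH:1][CH2:4]O`, which bears C1 and C4, and partner B is `C/[CH:6]=[N:7]\O`, which bears C6 and N7. C1 is the formyl carbon of partner A and keeps its carbonyl oxygen throughout. C4 is its neighbour and carries a hydroxyl group. In partner B, C6 carries a methyl group and is double-bonded to N7, and N7 carries a hydroxyl group. In the product, C4-C6 and C1-N7 are new bonds, C4-C1 is lost, and C6-N7 drops to a single bond. Two bonds form and one breaks, and no bond to hydrogen or to oxygen is on the list of changes. The reacting atoms C1, C4, C6 and N7 form a ring of four atoms at the transition state. The product keeps both hydroxyl groups, one on N7 and one on C4. C1 remains a formyl carbon, now attached to nitrogen, and C6 is a stereocentre as drawn.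

From these structures the forecaster reasoned that a carbon-carbon sigma bond was adding across a carbon-nitrogen pi bond in a single step. The forecaster reasoned that an exchange of four electrons of this kind had no low-energy orbital pathway. It reasoned that a strong sigma bond would have to stretch before the new bonds had grown enough to compensate. The forecaster mistakenly argued that the formyl group had no way to stabilize a developing charge at C4 or C1; in fact the carbonyl oxygen can stabilize a charge at C1, as in an acylium ion. The hydroxyl on N7 and the methyl on C6 were expected to help only a little. From this the forecaster inferred its figure for the barrier above the complex.

The forecaster expected a polarized transition state. It reasoned that the carbonyl on C1 could accept some negative charge as C1 bonded to N7. C4 was expected to be left as a partially detached carbon migrating toward C6. The forecaster expected C1-N7 to be fairly short at the saddle point and C4-C1 to be stretched. The forecaster reasoned that the step traded a carbon-carbon sigma bond and a carbon-nitrogen pi bond for a carbon-nitrogen sigma bond and a carbon-carbon sigma bond. The forecaster concluded that the transition state would be central.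

The calculation now takes over, beginning with the energies. Energies are given in electronic energy at ωB97M-V/def2-TZVP//B3LYP-D3(BJ)/def2-SVP in the gas phase, unless something else is named, and a barrier is counted from the complex of the two partners. For the step as a whole, the computed figure is a reaction energy in electronic energy between the minima at the two ends of the path at ωB97M-V/def2-TZVP//B3LYP-D3(BJ)/def2-SVP in the gas phase that comes to -17.4 kcal/mol. Keeping the structures of the saddle point and of the minima on both sides as B3LYP-D3(BJ)/def2-SVP gave them, the barrier in electronic energy above the complex of the two partners in the gas phase is 70.7 kcal/mol at B3LYP-D3(BJ)/def2-SVP, 70.0 kcal/mol at M06-2X/def2-TZVP and 71.5 kcal/mol at ωB97M-V/def2-TZVP. The blind forecast of 62.0 kcal/mol for the barrier in electronic energy above the complex of the two partners at ωB97M-V/def2-TZVP//B3LYP-D3(BJ)/def2-SVP in the gas phase came out 9.5 kcal/mol too low.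

Along the path the bonds change in one stage. The geometry begins with the carbon-carbon bond that breaks. Partner A enters with C4-C1 measuring 1.51 Å at the reactant end of the path, and the saddle point has C4-C1 measuring 2.00 Å at the transition state. The forecast of 2.15 Å for C4-C1 came out 0.15 Å too long, which counts as a hit. The path closes on C1-N7 measuring 1.35 Å at the product end of the path, and the saddle point has C1-N7 measuring 1.58 Å at the transition state. The forecast of 1.85 Å for C1-N7 came out 0.27 Å too long. The new carbon-carbon bond has C4-C6 measuring 2.33 Å, and the path closes on C4-C6 measuring 1.54 Å at the product end of the path.

The frontier levels of the two partners include the HOMO of partner B at -7.0 eV at B3LYP-D3(BJ)/def2-SVP and the LUMO of partner A at -1.2 eV at B3LYP-D3(BJ)/def2-SVP. Between the partners, the gap from the HOMO of partner B to the LUMO of partner A at B3LYP-D3(BJ)/def2-SVP, 5.8 eV, is smaller than the gap from the HOMO of partner A to the LUMO of partner B at B3LYP-D3(BJ)/def2-SVP, 7.8 eV. For the electronic side of the saddle point, by bond order is meant the Wiberg bond order in the IAO basis, by charge the IAO charge, at B3LYP-D3(BJ)/def2-SVP. The nitrogen atom of partner B appears as N7 with a charge of -0.12 e at the reactant end of the path and N7 with a charge of -0.08 e at the transition state. Its carbon partner appears as C6 with a charge of 0.01 e at the reactant end of the path and C6 with a charge of 0.13 e at the transition state.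

The three bonds that form or break carry a bond order of 0.23 for C4-C6, a bond order of 0.74 for C1-N7 and a bond order of 0.49 for C4-C1. The old double bond shows a bond order of 1.22 for C6-N7. In terms of progress, C4-C6 stands at 23% of its change in bond order; C1-N7 stands at 58% of its change in bond order; C4-C1 stands at 51% of its change in bond order. At the transition state, C4-C6 is less advanced than C1-N7, and C4-C1 is further along than C4-C6 at the transition state. The three forming and breaking bonds have made 44% of their change in bond order on average at the transition state, and the structure shows a synchronicity of 0.77 at the transition state. The blind forecast that the transition state would be central holds: the transition state is central.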